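At the reactant end of the path, trust only the drawing and read it atom by atom. The reaction as drawn is `O=[N+]([O-])/[C:1]([CH3:4])=[CH:9]/[CH:8]=[O:6]>>O=[N+]([O-])[C:1](=[CH2:4])/[CH:9]=[CH:8]\[OH:6]`. On the left side, C1 carries the nitro group and the methyl carbon C4, and H4 is one of the three hydrogens on C4. A double bond joins C1 to C9. C9 is bonded to C8, and C8 is the carbonyl carbon with its oxygen O6. On the right side, the former H4 sits on O6, and the double bonds stand elsewhere: C4 and C1 share one, C9 and C8 share the other, and O6 is singly bonded to C8 as a hydroxyl oxygen.

As drawn, from left to right, this step is a [1,5] sigmatropic shift of hydrogen from a methyl group, cis to the carbonyl group, to the oxygen of an enone or enal, giving a dienol.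

Now count what the drawing demands. H4-C4 breaks. H4-O6 forms. C4-C1 rises to a double bond, C9-C8 rises to a double bond, C1-C9 drops to a single bond and C8-O6 drops to a single bond. The atoms C4, C1, C9, C8 and O6 make a chain of five, and H4 passes from one end of that chain to the other. The drawing tells nothing about energies or about distances along the way.

Any number has to be tied to a convention: here the level is B3LYP-D3(BJ)/def2-SVP in the gas phase, energies are told in electronic energy and a barrier is measured from the minimum at the reactant end of the path, save where something else is named. One more term needs pinning down: by bond order is meant the Wiberg bond order in the IAO basis.

What lengths do H4-O6 and H4-C4 have at a point on the way up? 27% into the stretch of the path in which the bonds change, the electronic energy at B3LYP-D3(BJ)/def2-SVP in the gas phase stands at 19.3 kcal/mol above the minimum at the reactant end of the path; H4-O6 is 1.56 Å long (bond order 0.14), H4-C4 is 1.14 Å long (0.75).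

H4 is the atom to watch. Where does the transition state lie? 45% of the stretch of the path in which the bonds change lies before the transition state.

And how high does the path stand there? The calculation gives a barrier of 28.4 kcal/mol in electronic energy above the minimum at the reactant end of the path at B3LYP-D3(BJ)/def2-SVP in the gas phase. Beside it stands a barrier of 30.9 kcal/mol in electronic energy above the minimum at the reactant end of the path at ωB97M-V/def2-TZVP//B3LYP-D3(BJ)/def2-SVP in the gas phase.

How much of their change in bond order have H4-C4 and H4-O6 made at that saddle point? The two forming and breaking bonds have made 53% of their change in bond order at the transition state, on average: by that measure (under 40% early, over 60% late) it is central; where it lies on the way, in per cent of the stretch, is another measure. Along the path the bonds change in one stage.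

Beyond the transition state, what do H4-O6 and H4-C4 measure? 77% into the stretch of the path in which the bonds change, the electronic energy at B3LYP-D3(BJ)/def2-SVP in the gas phase stands at 17.2 kcal/mol above the minimum at the reactant end of the path; H4-O6 is 0.99 Å long (bond order 0.74), H4-C4 is 1.77 Å long (0.09).

The point at 77% of that stretch is not the path's end: its energy stands 8.0 kcal/mol above the minimum at the product end of the path. The step comes with a reaction energy of 9.2 kcal/mol in electronic energy between the minima at the two ends of the path at B3LYP-D3(BJ)/def2-SVP in the gas phase.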